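The bonds to be made and broken are read from the reaction `C[S@:3]([CH2:1][CH:4]=[CH2:6])=[N:2]S(=O)(=O)c1ccc(F)cc1>>C[S:3][N:2](S(=O)(=O)c1ccc(F)cc1)[CH2:6][CH:4]=[CH2:1]`: C6-N2 forms and C1-S3 breaks. The step drawn here, read from left to right, is a [2,3] rearrangement of an allyl sulfilimine to an N-allyl sulfenamide. The reactant is drawn without formal charges and has a stereocentre at S3. This sulfur carries a methyl group, the allyl chain through its methylene carbon C1, and N2, to which it is joined by a double bond. N2 carries a sulfonyl group, and the sulfonyl sulfur bears a benzene ring with a fluorine para to the point of attachment. Along the allyl chain, C1 is bonded to the methine carbon C4, which is joined by a double bond to the terminal methylene carbon C6. In the product, the allyl chain is attached to nitrogen through C6. C4-C1 rises to a double bond, and C6-C4 drops to a single bond, which makes C1 the new terminal methylene carbon. N2 now bears three single bonds, to C6, to S3 and to the sulfonyl sulfur. S3 bears two single bonds, to the methyl carbon and to N2, and no stereocentre is drawn there. Electronic energies in the gas phase, barriers from the reactant at its lowest located minimum; both levels on geometries from B3LYP-D3(BJ)/def2-SVP. The barrier of this step: 24.2 kcal/mol at M06-2X/def2-TZVP; 25.1 kcal/mol at ωB97M-V/def2-TZVP; the move, +0.9 kcal/mol. The median move among 70 steps of its class computed alike is +1.3 kcal/mol; eight of ten of those steps lie between +0.8 kcal/mol and +1.7 kcal/mol: this step lies inside that span. On a next step computed alike the M06-2X/def2-TZVP barrier and the class's median together estimate the barrier that ωB97M-V/def2-TZVP would give, allowance 0.5 kcal/mol: eight of ten or more of the counted steps lay inside. With nothing added this step's barriers at M06-2X/def2-TZVP and at ωB97M-V/def2-TZVP lie 0.9 kcal/mol apart; the median puts the sum at 25.5 kcal/mol, a distance of 0.4 kcal/mol: within the allowance. The 70 steps counted do not include this step.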